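The question is what happens to the bonds in `O[N:5]=[CH2:6].C[CH2:2][CH2:1]N>>O[NH:5][CH3:6].C/[CH:2]=[CH:1]/N`, and what the barrier of this step says for a further step of its class. In `[CH2:6]=[N:5]O`, formaldehyde oxime, a hydroxyl group sits on N5, and C6 is a methylene end joined to N5 by a double bond. In `C[CH2:2][CH2:1]N`, propylamine, the amino group sits on C1 and a methyl group on C2; each of these two neighbouring carbons bears two hydrogens, among them H1 on C1 and H2 on C2. Sorted by what happens to the bonds, this step stands with steps that start from two molecules, from a public data set, recomputed at one level, in which likewise a carbon-hydrogen bond forms, a hydrogen-nitrogen bond forms, two carbon-hydrogen bonds break, a carbon-carbon single bond becomes a double bond and a carbon-nitrogen double bond becomes a single bond. For the class it counts which bonds change and which of them share an atom, nothing else in the molecules; no member has more than 9 non-hydrogen atoms. The amine gives up one hydrogen from each of two adjacent carbons, and the oxime takes up both across its carbon-nitrogen double bond. The H1-C1 bond breaks and the C6-H1 bond forms. The H2-C2 bond breaks and the N5-H2 bond forms. C1-C2 rises to a double bond and C6-N5 drops to a single bond. At the saddle point the reacting atoms form a ring of six atoms: C1, C2, H2, N5, C6 and H1. In the hydroxylamine `[CH3:6][NH:5]O`, C6 is now a methyl group and N5 bears the former H2. The enamine `C/[CH:2]=[CH:1]/N` has its new double bond between C1, which bears the amino group, and C2, which bears the methyl group, and these two groups are drawn trans. Both barriers count from the separated molecules, at B3LYP-D3(BJ)/def2-SVP, with geometries and harmonic frequencies of that level, as ideal gases at 298.15 K and 1 atm each; in this class two molecules meet at the saddle point. To reach a free energy of activation the electronic barrier is corrected for zero-point energy, for thermal enthalpy and, through minus the temperature times its change, for entropy. For this step the calculation gives 37.2 kcal/mol in electronic energy and 47.3 kcal/mol in free energy: its correction is +10.1 kcal/mol. Taken alone the entropy term amounts to +12.7 kcal/mol; joining two freely moving molecules into one unit at the saddle point trades translation and rotation for vibration. Over 43 counted steps of the class: a median correction of +8.6 kcal/mol, +7.4 kcal/mol to +9.4 kcal/mol for four in five; this step's correction lies over that range. To estimate a further step of this class, add 8.6 kcal/mol to its electronic barrier and expect to be within 1.2 kcal/mol, as for at least four in five counted steps. Checked on this step itself: 45.8 kcal/mol from the rule, 47.3 kcal/mol from the calculation, a distance of 1.5 kcal/mol, outside the margin. B3LYP-D3(BJ)/def2-SVP puts this step's electronic barrier too low: on the same geometries ωB97M-V/def2-TZVP gives 49.6 kcal/mol.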